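A: Let us begin with what the forecaster could see. It had the two drawn structures, `C=C/[C:6](O)=[CH:7]/[NH2:5]` and `C=CC(O)[C-]=[NH2+]`, the list of bonds that change, and the method and medium. It had no energy, no length and no bond order from the calculation.

B: And what do the drawings alone say?

A: One hydrogen moves between neighbouring carbons. H7 sits on C7, the carbon that bears the amino group. C6 next to it bears the hydroxy group and the vinyl group. C7-H7 breaks and C6-H7 forms. The reacting atoms C6, C7 and H7 make a ring of three. In the product C7 has only two neighbours and is drawn with a negative formal charge, beside a positive nitrogen.

B: How did the forecaster get from there to a barrier?

A: The forecaster reasoned that the reactant is a conjugated chain fed by both the amino and the hydroxy group. It reasoned that the product is a carbene at C7 supported by the nitrogen lone pair. The product should therefore lie high above the reactant. The forecaster held that the two heteroatom groups could not make up for what is given away. The barrier was expected to be that energy difference plus an intrinsic cost of the shift.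

B: And the geometry?

A: The forecaster pictured H7 bridging the two carbons with both partial bonds stretched. With a product so high, the forecaster argued that the saddle point would look like the product side. The new bond to C6 was expected to be the tighter of the two, and the old bond to C7 was expected to be the more stretched one.

B: Then to the geometry of the calculation. Where does H7 start, and where does it end?

A: The calculation gives C7-H7 measuring 1.09 Å at the reactant end of the path. On the far side it gives C6-H7 measuring 1.11 Å at the product end of the path.

B: And in between?

A: At the saddle point the bridge is found with these two arms: C6-H7 at the transition state, 1.34 Å, and C7-H7, 1.35 Å, are about the same.

B: Lengths are one gauge. What do the bond orders say?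

A: A word on definitions: charges are IAO charges and bond orders are Wiberg bond orders in the IAO basis, at B3LYP-D3(BJ)/def2-SVP. For the hydrogen the calculation gives a bond order of 0.44 for C6-H7 at the transition state and a bond order of 0.42 for C7-H7. In terms of progress, the two forming and breaking bonds have made 52% of their change in bond order on average.

B: What of the skeleton under the hydrogen?

A: The calculation gives a bond order of 1.28 for C6-C7 and a bond order of 1.37 for N5-C7. It also gives a synchronicity of 0.93 at the transition state, and along the path the bonds change in one stage.

B: Does C7 take up charge on the way?

A: The calculation starts from a charge of -0.06 e on C7 at the reactant end of the path. At the top it has a charge of -0.23 e on C7 at the transition state.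

B: Now the energies. What is the convention?

A: For what comes next, the level is M06-2X/def2-TZVP//B3LYP-D3(BJ)/def2-SVP in the gas phase and the energies are given in electronic energy, unless something else is named; a barrier is counted from the minimum at the reactant end of the path. The two ends of the path are separated by a reaction energy of 37.7 kcal/mol in electronic energy between the minima at the two ends of the path at M06-2X/def2-TZVP//B3LYP-D3(BJ)/def2-SVP in the gas phase.

B: And the height of the saddle point, with the other functionals alongside?

A: The same structure was evaluated three ways: on this one geometry the barrier in electronic energy above the minimum at the reactant end of the path in the gas phase comes to 59.9 kcal/mol at B3LYP-D3(BJ)/def2-SVP, 56.9 kcal/mol at ωB97M-V/def2-TZVP and 58.8 kcal/mol at M06-2X/def2-TZVP.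

B: Then the guesses, one at a time. The barrier.

A: On the height, the blind forecast of 72.0 kcal/mol for the barrier in electronic energy above the minimum at the reactant end of the path at M06-2X/def2-TZVP//B3LYP-D3(BJ)/def2-SVP in the gas phase came out 13.2 kcal/mol too high.

B: The place of the saddle point along the path.

A: On that, the blind forecast that the transition state would be late does not hold: the transition state is central.

B: The forming bond.

A: For the arm to C6, the blind forecast of 1.30 Å for C6-H7 at the transition state came out 0.04 Å too short, which counts as a hit.

B: And the breaking one.

A: For the arm to C7, the forecast of 1.42 Å for C7-H7 came out 0.07 Å too long, which counts as a hit.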